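`CC[C:8]1=[CH:9][CH:1]=[CH:5]C1.C[N:7]=[O:3]`

An ethyl group sits on C8 of the five-membered carbon ring, and a methyl group sits on N7 of the partner, in the reaction as drawn: `CC[C:8]1=[CH:9][CH:1]=[CH:5]C1.C[N:7]=[O:3]>>CC[C@@:8]12C[C@@H:5]([CH:1]=[CH:9]1)[O:3][N:7]2C`. The step drawn here, read from left to right, is a hetero-Diels-Alder reaction of a diene with a heterodienophile.

What are the two molecules? The diene `CC[C:8]1=[CH:9][CH:1]=[CH:5]C1` is an ethyl-substituted cyclopentadiene. Its ring holds C8, C9, C1, C5 and one unlabelled methylene carbon, with double bonds C8-C9 and C1-C5 joined by the single bond C9-C1. The heterodienophile `C[N:7]=[O:3]` is nitrosomethane, in which N7 carries the methyl group and a double bond to O3.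

What distinguishes the two ends of the diene? C8 and C5 are the ends, and the ring methylene links them. C8 bears the ethyl group and no hydrogen, while C5 bears one hydrogen. C9 and C1, the inner atoms, each bear one hydrogen.

Which way round does the partner add? Nitrogen goes to the ethyl-bearing end and oxygen to the other: C8-N7 forms and C5-O3 forms. Two bonds form, and none breaks.

What becomes of the double bonds? C8-C9 drops to a single bond, and so does C1-C5. C9-C1 rises to a double bond. N7-O3 drops to a single bond.

What is new in the product `CC[C@:8]12[CH:9]=[CH:1][C@H:5](C1)[O:3][N:7]2C`? A nitrogen-oxygen bridge now spans C8 and C5, alongside the methylene bridge. C8 is a quaternary carbon that keeps its ethyl group and now bears N7. C5 keeps its hydrogen and now bears O3.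

What shape does the transition state have? At the saddle point the reacting atoms C8, C9, C1, C5, O3 and N7 form a ring of six atoms, and the transition state is exo.

Both barriers are electronic energies in the gas phase, counted from the separated molecules, on geometries from B3LYP-D3(BJ)/def2-SVP. At B3LYP/def2-SVP this step's barrier is 20.4 kcal/mol, at B3LYP-D3(BJ)/def2-SVP 13.1 kcal/mol: a move by -7.3 kcal/mol. The class's own record, 638 steps computed alike: a median move of -7.2 kcal/mol, eight of ten from -8.9 kcal/mol to -6.0 kcal/mol: this step lies inside that span. For a next step of this class computed alike: add the class's median to the barrier at B3LYP/def2-SVP and allow for 1.7 kcal/mol: so near the sum came to the barrier at B3LYP-D3(BJ)/def2-SVP in eight of ten or more of these steps. On this step itself 20.4 kcal/mol with the median added gives 13.2 kcal/mol, 0.1 kcal/mol from the 13.1 kcal/mol at B3LYP-D3(BJ)/def2-SVP: within that allowance. With the geometries unchanged, a better level, ωB97M-V/def2-TZVP, gives this step a barrier of 21.7 kcal/mol.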